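`CC[N:1]=[N+:3]=[N-:7].C[C:2](C1CCC1)=[CH2:6]`

The question is what happens to the barrier of this azide cycloaddition when the ethyl group on N1 is replaced by a cyanomethyl group. The ethyl member is drawn as `CC[N:1]=[N+:3]=[N-:7].C[C:2](C1CCC1)=[CH2:6]>>CC[N:1]1[N:3]=[N:7][CH2:6][C@@:2]1(C)C1CCC1`. The cyanomethyl member has the azide `N#CC[N:1]=[N+:3]=[N-:7]` in place of `CC[N:1]=[N+:3]=[N-:7]` and keeps the alkene `[CH2:6]=[C:2](C)C1CCC1`. In both azides a methylene stands on N1, the end nitrogen that bonds to the alkene. That methylene carries a methyl group in the ethyl member and a cyano group in the cyanomethyl member. On the alkene, C2 bears a methyl group and a cyclobutyl ring, while C6 is a methylene end. N1-C2 forms, N7-C6 forms, and C2-C6 and N1-N3 each drop to a single bond, so a ring of five atoms closes through N1, N3, N7, C6 and C2. The change therefore stands directly on an atom that forms a new bond.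

The forecaster reasoned that the two groups would place the same demands on the forming bonds, both being a methylene on N1 with a small tail. It reasoned that the electronic difference would be what matters. The forecaster thought an alkene with only alkyl groups would be the electron-rich partner, giving from its occupied orbital into the empty orbital of the azide. The cyano group was expected to withdraw electron density inductively and lower that empty orbital, which should strengthen this interaction and lower the barrier of the cyanomethyl member. The ethyl group was expected to do the opposite. The forecaster reasoned that the cyano group would act in attenuated form from its place one carbon removed from N1, and it guessed a figure for the gap.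

For the numbers that follow, unless something else is named, an energy here is an electronic energy at ωB97M-V/def2-TZVP on geometries from B3LYP-D3(BJ)/def2-SVP in the gas phase and a barrier is counted from the separated molecules. The blind forecast that the cyanomethyl member would have the lower barrier holds: the barrier in electronic energy above the separated molecules at ωB97M-V/def2-TZVP//B3LYP-D3(BJ)/def2-SVP in the gas phase for the ethyl member, 20.6 kcal/mol, is higher than that for the cyanomethyl member, 18.0 kcal/mol. On the size of the gap, the blind forecast of 1.5 kcal/mol for the gap by which the cyanomethyl member would lie below the other, both barriers taken in electronic energy above the separated molecules at ωB97M-V/def2-TZVP//B3LYP-D3(BJ)/def2-SVP in the gas phase, came out 1.1 kcal/mol too small, which counts as a hit. In the calculation, with cyanomethyl in place of ethyl on N1, the barrier in electronic energy above the separated molecules at ωB97M-V/def2-TZVP//B3LYP-D3(BJ)/def2-SVP in the gas phase of the ethyl member lies 2.6 kcal/mol above that of the cyanomethyl member.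

The varied group stands on N1. The bonds to ask about at the transition states are N1-C2, then N7-C6. Bond orders are Wiberg bond orders in the IAO basis, at B3LYP-D3(BJ)/def2-SVP. How far have these bonds come in each member? The two members are about the same in the mean share of their change in bond order that the two forming bonds have made, the share of its change in bond order that N1-C2 has made, the share of its change in bond order that N7-C6 has made and the synchronicity, all at the transition state. For the position on the path, the transition state is early in both members.

Where does the step end? The reaction energy in electronic energy between the separate, relaxed molecules of the two sides at ωB97M-V/def2-TZVP//B3LYP-D3(BJ)/def2-SVP in the gas phase for the cyanomethyl member, -33.5 kcal/mol, is lower than that for the ethyl member, -29.9 kcal/mol. The barriers can also be read at the level of the geometries, where the barrier in electronic energy above the separated molecules at B3LYP-D3(BJ)/def2-SVP in the gas phase for the cyanomethyl member, 10.6 kcal/mol, is lower than that for the ethyl member, 13.6 kcal/mol.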